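`c1ccc([C:6]#[N+:4][S-:1])cc1.Br[C:3]#[CH:9]>>Br[c:3]1[c:6](-c2ccccc2)[n:4][s:1][cH:9]1`

`c1ccc([C:6]#[N+:4][S-:1])cc1.COC[C:3]#[CH:9]>>COC[c:3]1[c:6](-c2ccccc2)[n:4][s:1][cH:9]1`

Taken from left to right as drawn, each of the two reactions is a 1,3-dipolar cycloaddition of a nitrile sulfide to an alkyne.

The bromo member and the methoxymethyl member have the same nitrile sulfide on the left-hand side: a chain of C6, N4 and S1, with a phenyl ring on C6, a triple bond between C6 and N4, a formal positive charge on N4 and a formal negative charge on S1. Its partner in each member is a terminal alkyne, with a triple bond between C3 and C9 and a hydrogen on C9. On the right-hand side of each member stands one neutral molecule, a five-membered ring of S1, N4, C6, C3 and C9. Two bonds form, C6-C3 and S1-C9, and these close the ring. The right-hand side has neither of the two triple bonds: C6-N4 and C3-C9 are ring bonds there, and the formal charges on N4 and S1 are gone. The one group that is changed stands on C3. In the bromo member it is a bromine atom; in the methoxymethyl member it is a methoxymethyl group, bonded to C3 through its methylene carbon, with its oxygen beyond that carbon. On each side this group sits directly on an atom whose bonds change: on the alkyne carbon C3 at the left, and on the ring carbon C3, between C6 and C9, at the right.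

One definition serves both members: right-hand side less left-hand side, taken between the separate, relaxed molecules of the two sides; gas phase and electronic energy are common to the four reaction energies; at neither level is a structure relaxed again: reactants and products stand as optimised at B3LYP-D3(BJ)/def2-SVP; lower means more negative or less positive, and a lower member is named only where the two differ by more than 1.0 kcal/mol.

The bromo member has a reaction energy of -74.3 kcal/mol at B3LYP/def2-SVP, the methoxymethyl member one of -72.2 kcal/mol: the bromo member is lower in reaction energy by 2.1 kcal/mol.

The reaction energies at B3LYP-D3(BJ)/def2-SVP are -82.8 kcal/mol (the bromo member) and -81.6 kcal/mol (the methoxymethyl member); the two differ by 1.2 kcal/mol, with the bromo member the lower.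

The methoxymethyl member's reaction energy less the bromo member's equals the energy of an exchange on paper, in which the methoxymethyl member's reaction runs forwards and the bromo member's backwards.

On going from B3LYP/def2-SVP to B3LYP-D3(BJ)/def2-SVP the reaction energy of the bromo member shifts by -8.5 kcal/mol, the one of the methoxymethyl member by -9.4 kcal/mol: the difference goes from +2.1 kcal/mol to +1.2 kcal/mol, a change of 0.9 kcal/mol.

Within the class (434 counted pairs from 325 reactions), the median sizes are 8.4 kcal/mol for the shift of a reaction energy and 0.3 kcal/mol for the change of a difference; in eight pairs out of ten the change stays at 0.9 kcal/mol or less; for the 262 pairs that can be ranked at B3LYP/def2-SVP, the ranking at B3LYP-D3(BJ)/def2-SVP is the same in 212, reversed in none and too close to call in 50; this pair was itself counted for the class.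

Looking ahead to the next pair of this class, estimate the difference at B3LYP-D3(BJ)/def2-SVP by the one at B3LYP/def2-SVP; eight times out of ten the two lie within 0.9 kcal/mol; the lower member stays the lower in 212 of 262 pairs that can be ranked; one reaction energy alone shifts by 8.4 kcal/mol in the median, at least double the 0.3 kcal/mol of a difference; the accuracy of either level is not what these counts test.

This pair: a change of 0.9 kcal/mol in the difference, within the 0.9 kcal/mol that covers eight pairs in ten; and the bromo member keeps the lower reaction energy from B3LYP/def2-SVP to B3LYP-D3(BJ)/def2-SVP.

How often such an estimate holds was counted on some computed cases of the class; for further cases it may hold less often.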